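Student: How does `N[C:2](=O)/[C:9](O)=[CH:5]\[OH:4]` split into `NC(=O)O` and `C#CO`, and how high is the barrier?

Tutor: Look at the drawn structures. C2 is the carbon of the amide group, bearing the amino group and the carbonyl oxygen, and it is bonded to C9. C9 carries a hydroxyl group and is double-bonded to C5. C5 carries one hydrogen and the hydroxyl oxygen O4. In the products O4 sits on C2, and C9 and C5 are drawn with a triple bond. So C2-O4 forms, while C2-C9 breaks and C5-O4 breaks. The labelled reaction is `N[C:2](=O)/[C:9](O)=[CH:5]\[OH:4]>>N[C:2](=O)[OH:4].O[C:9]#[CH:5]`. The reacting atoms C2, C9, C5 and O4 form a ring of four atoms at the transition state.

What would one anticipate from the structures alone? The forecaster reasoned that two sigma bonds are given up for one sigma bond and one extra pi bond, and it thought that the hydroxyl-bearing alkyne would return little stabilisation. The forecaster judged a four-membered ring to be poor at letting the oxygen lone pairs and the breaking bonds overlap at once. It reasoned that the amino group would slow the attack on C2 but would also stabilise C2 as C9 departs. The barrier was expected to lie above the usual pericyclic range. The forecaster argued that a carbon-carbon single bond should lose its bond order quickly on stretching, so it expected C2-C9 to be strongly stretched. The forecaster pictured O4 as still partly anchored to C5, so C5-O4 should be the shorter of the two and C2-C9 the further along.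

The RGD1 data set gives the saddle point and the energies: electronic energies at B3LYP-D3/TZVP in the gas phase, each side as the set optimised it, each molecule on its own. Ours, on the set's geometries, are the bond orders (Wiberg, IAO basis) and the IAO charges, at B3LYP-D3(BJ)/def2-SVP. The set assigned the saddle point to this reaction with a trained classifier, and it reports no path followed from it at a DFT level.

The optimised saddle point has 1.57 Å for C2-O4 and 1.75 Å for C2-C9 and 2.05 Å for C5-O4 at the transition state. On the carbon-carbon distance, the forecast of 2.05 Å for C2-C9 was 0.30 Å too long. The forecast of 1.85 Å for C5-O4 was 0.20 Å too short. How far has each breaking bond come? In shares of bond order, C2-C9 stands at 45% of its change in bond order, and C5-O4 stands at 71% of its change in bond order. Between these two bonds the comparison is plain: the blind forecast that C2-C9 would be further along than C5-O4 at the transition state does not hold: at the transition state, C5-O4 is further along than C2-C9. For the new bond, C2-O4 stands at 65% of its change in bond order at the transition state. As to where the saddle point stands, the saddle point is late.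

Now the energies. The calculation finds a barrier of 97.5 kcal/mol above the reactant. As for that height, the blind forecast of 58.0 kcal/mol for the barrier was 39.5 kcal/mol too low. Setting the two sides against each other gives a 49.2 kcal/mol reaction energy. The way back has a reverse barrier of 48.3 kcal/mol above the separate products.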